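`C1COC([CH2:6][OH:1])O1.C1CC1[CH:9]=[O:3]>>C1COC([CH:6]=[O:1])O1.C1CC1[CH2:9][OH:3]`

`COC[CH2:6][OH:1].C1CC1[CH:9]=[O:3]>>COC[CH:6]=[O:1].C1CC1[CH2:9][OH:3]`

The two reactions shown share their class: either one, taken from left to right as drawn, is an uncatalysed transfer of two hydrogens from an alcohol to a carbonyl group.

The single change between the two structures lies on C6: the 1,3-dioxolan-2-yl member carries a 1,3-dioxolan-2-yl group there, and the methoxymethyl member carries a methoxymethyl group. In the 1,3-dioxolan-2-yl member, the ring carbon between the two ring oxygens is bonded to C6; in the methoxymethyl member, a methylene carbon bearing the methoxy oxygen is bonded to C6. On the left-hand side of each reaction stand two molecules: a primary alcohol, in which C6 bears O1 and H6 and O1 bears H1, and the aldehyde `[O:3]=[CH:9]C1CC1`, in which C9 carries a cyclopropane ring and is doubly bonded to O3. On the right-hand side stand an aldehyde, with C6 doubly bonded to O1, and the primary alcohol `[OH:3][CH2:9]C1CC1`, in which C9 bears the former H6 and O3 bears the former H1. The right-hand side has two bonds that the left-hand side lacks, H6-C9 and H1-O3; the bonds H6-C6 and O1-H1 are gone. C6-O1 rises to a double bond, and C9-O3 drops to a single bond. On both sides the changed group sits directly on C6, an atom whose bonds change: on the alcohol carbon at the left, on the aldehyde carbon at the right.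

Which member has the lower, that is the more negative, reaction energy is said only for differences above 1.0 kcal/mol; the level B3LYP-D3(BJ)/def2-SVP and electronic energy are common to the four reaction energies; structures are not part of the comparison: reactants and products are the gas-phase ones in both media; right-hand side less left-hand side, taken between the separate, relaxed molecules of the two sides: that is either member's reaction energy.

For the reaction energy in the gas phase the calculation returns 9.7 kcal/mol for the 1,3-dioxolan-2-yl member and 7.5 kcal/mol for the methoxymethyl member: the methoxymethyl member is lower in reaction energy by 2.2 kcal/mol.

The 1,3-dioxolan-2-yl member's reaction energy in a conductor-like polarizable continuum model of toluene amounts to 9.5 kcal/mol, the methoxymethyl member's to 6.7 kcal/mol: the methoxymethyl member is lower in reaction energy by 2.8 kcal/mol.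

The difference, the methoxymethyl member's reaction energy less the 1,3-dioxolan-2-yl member's, is what a formal exchange would cost or give: the methoxymethyl member's reaction forwards together with the 1,3-dioxolan-2-yl member's backwards.

Putting the conductor-like model of toluene in place of the gas phase shifts the 1,3-dioxolan-2-yl member's reaction energy by -0.2 kcal/mol and the methoxymethyl member's by -0.8 kcal/mol; with its sign, the difference is -2.2 kcal/mol before and -2.8 kcal/mol after the change, 0.6 kcal/mol apart.

From 215 reactions of this class 242 pairs were formed and counted: the median sizes are 0.5 kcal/mol for the shift of a reaction energy and 0.3 kcal/mol for the change of a difference; in eight pairs out of ten the change stays at 0.6 kcal/mol or less; of 153 pairs with a lower member in the gas phase, that member is still the lower in the conductor-like model of toluene in 146, the other one in none, and the call is too close in 7; this pair was itself counted.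

Looking ahead to the next pair of this class, carry the difference in the gas phase over unchanged; eight times out of ten the difference in the conductor-like model of toluene lies within 0.6 kcal/mol of that; of the 153 ranked pairs the ranking survives in 146; one reaction energy alone shifts by 0.5 kcal/mol in the median, more than the 0.3 kcal/mol of a difference but short of double; whether the continuum model is right in itself, these counts do not say.

This pair: a change of 0.6 kcal/mol in the difference, within the 0.6 kcal/mol that covers eight pairs in ten; the ranking is the same both times: the methoxymethyl member lies lower in the gas phase and in the conductor-like model of toluene.

How often such an estimate holds was counted on some computed cases of the class; for further cases it may hold less often.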